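The groups at the reacting atoms can be read off the reaction as drawn, `C[C:1]([CH3:2])=[C:4](C)[N-:5][N+:10]#[C:9]c1ccc([N+](=O)[O-])cc1>>C[C:1](=[CH2:2])/[C:4](C)=[N:5]\[N:10]=[CH:9]\c1ccc([N+](=O)[O-])cc1`. On the left stands a nitrile imine, whose chain runs from C4 through N5 and N10 to C9. C9 carries a para-nitrophenyl group and no hydrogen, and it is triply bonded to N10, which bears the formal positive charge. N5, next along the chain, bears the formal negative charge and is joined to C4. C4 carries a methyl group and is doubly bonded to C1. C1 carries two methyl groups, and one of them is the carbon labelled C2, which holds the hydrogen H2. As drawn, from left to right, this step is a [1,6] shift of hydrogen from a methyl group, cis to the dipole on the far carbon of the vinyl group, to the nitrile carbon of an N-vinyl nitrile imine, giving an azine. This shift is one of two rival steps of this nitrile imine, and this calculation does not show it to beat the other, ring closure to a 4H-pyrazole. Two bonds to hydrogen are at stake in this step: H2-C2 breaks and H2-C9 forms, and the atoms that lie between the two ends of that transfer are C1, C4, N5 and N10. Along that chain the drawing changes at every carbon-carbon and carbon-nitrogen link that the hydrogen passes. C2-C1 rises to a double bond, so C2, a methyl carbon in the reactant, is a methylene end in the product. C1-C4 drops to a single bond, and C4-N5 rises to a double bond. N10-C9 is double in the product, and C9 now bears the former H2 beside the para-nitrophenyl group. N5 and N10 carry no formal charge in the azine. Gas phase, electronic energies, barriers from the reactant at its lowest located minimum; the geometries come from B3LYP-D3(BJ)/def2-SVP. The barrier of this step: 24.7 kcal/mol at B3LYP-D3(BJ)/def2-SVP; 25.1 kcal/mol at B3LYP-D3(BJ)/def2-TZVP; the move, +0.4 kcal/mol. Computed alike, 99 steps of its class show a median move of +0.5 kcal/mol; eight of ten moves range from +0.3 kcal/mol to +1.0 kcal/mol: this step lies inside that span. At +0.5 kcal/mol the class's median move adds little, so the allowance matters most; the B3LYP-D3(BJ)/def2-TZVP barrier of a next step computed alike is estimated from its B3LYP-D3(BJ)/def2-SVP barrier by adding the class's median, and 0.5 kcal/mol is the allowance: the sum lay that near in eight of ten or more of the steps counted. 0.4 kcal/mol is this step's miss with nothing added, 0.1 kcal/mol its miss with the median added (24.7 kcal/mol gives 25.2 kcal/mol, against 25.1 kcal/mol at B3LYP-D3(BJ)/def2-TZVP); the second is within the allowance. This step belongs to the 99 steps counted.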